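The question is how high the barrier is for the path with a trans ring fusion in `CC/[CH:1]=[CH:3]/[CH:2]=[CH:4]/CCC[CH:6]=[CH2:9]>>CC[C@H:1]1[CH2:9][C@@H:6]2CCC[C@H:4]2[CH:2]=[CH:3]1`, and what the transition state of that path looks like.

On sight of the structures the forecaster reasoned that the chain carried a conjugated diene over C1, C3, C2 and C4 and a terminal alkene C6-C9 at its far end. C1 bears an ethyl group, and three methylene carbons link C4 to C6. As drawn, from left to right, this step is an intramolecular Diels-Alder reaction. Two bonds form, C4-C6 and C1-C9, and C2-C3 rises to a double bond. C4-C2, C3-C1 and C6-C9 each drop to a single bond. The product holds a six-membered ring fused to a five-membered ring.

The forecaster reasoned that neither partner carried an activating group, with only an alkyl group on the diene and no electron-withdrawing group on the alkene. The barrier should therefore be that of a plain thermal reaction. Having both partners on one chain should lower it somewhat, and the demands of a three-carbon tether in a trans-fused arrangement should raise it a little. The forecaster reasoned that C4-C6 was the bond enclosed by the short tether, joining two internal carbons held close by the chain. It reasoned that this bond should be the shorter of the two at the transition state. The ethyl group on C1 was expected to leave C1-C9 the longer of the two. The diene was expected to lose only part of its conjugation, so the transition state should be central between reactant and product.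

Now to the calculation, and the height of the barrier. What follows is electronic energy at PBE0-D3(BJ)/def2-SVP on geometries from B3LYP-D3(BJ)/def2-SVP in the gas phase, with each barrier counted from the minimum at the reactant end of the path, wherever nothing else is named. The calculation gives this ring closure a 17.7 kcal/mol barrier at PBE0-D3(BJ)/def2-SVP//B3LYP-D3(BJ)/def2-SVP in the gas phase, in electronic energy, above the minimum at the reactant end of the path. The blind forecast of 26.0 kcal/mol for the barrier in electronic energy above the minimum at the reactant end of the path at PBE0-D3(BJ)/def2-SVP//B3LYP-D3(BJ)/def2-SVP in the gas phase was 8.3 kcal/mol too high. Over the whole step the calculation has a reaction energy of -39.8 kcal/mol at PBE0-D3(BJ)/def2-SVP//B3LYP-D3(BJ)/def2-SVP in the gas phase, in electronic energy, between the minima at the two ends of the path.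

The bond lengths at the saddle point come next. Against a C4-C6 distance of 1.54 Å at the product end of the path, the optimised saddle point has a C4-C6 distance of 2.20 Å at the transition state. The forecast of 2.18 Å for C4-C6 was 0.02 Å too short, which counts as a hit. At the other end of the diene, against a C1-C9 distance of 1.56 Å at the product end of the path, the same structure has a C1-C9 distance of 2.25 Å at the transition state. The forecast of 2.32 Å for C1-C9 was 0.07 Å too long, which counts as a hit. Set side by side, C4-C6 at the transition state, 2.20 Å, is shorter than C1-C9, 2.25 Å.

The bonds that the step rearranges come next, in bond order. By bond order is meant the Wiberg bond order in the IAO basis, by charge the IAO charge, at B3LYP-D3(BJ)/def2-SVP. The two new bonds appear as C4-C6 with a bond order of 0.36 at the transition state and C1-C9 with a bond order of 0.37. Within the old diene the structure has C2-C3 with a bond order of 1.39, C4-C2 with a bond order of 1.47 and C3-C1 with a bond order of 1.48. The alkene appears as C6-C9 with a bond order of 1.51.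

The charges on two reacting carbons can be read in the same way. C4 carries -0.13 e on C4 at the reactant end of the path and -0.10 e on C4 at the transition state. The alkene carbon C6 carries -0.11 e on C6 at the reactant end of the path and -0.12 e on C6 at the transition state.

What remains is the course of the path and the place of the saddle point on it. Along the path the bonds change in one stage, and along the path C1-C9 and C4-C6 change together. C4-C6 has made 37% of its change in bond order at the transition state, and C1-C9 has made 38% of its change in bond order. The two forming bonds have made 37% of their change in bond order on average. The blind forecast that the transition state would be central does not hold: the saddle point is early. With the geometries unchanged, a better level, ωB97M-V/def2-TZVP, gives this step a barrier of 24.7 kcal/mol and a reaction energy of -33.5 kcal/mol.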